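`C[C:2]1=[C:6](C2CC2)[C:5](=O)[C:8](=[O:1])[N:7]1C`

Which bonds have to be made and which broken among N7, C8, C5, C6, C2 and O1? Read them off the reaction as drawn: `C[C:2]1=[C:6](C2CC2)[C:5](=O)[C:8](=[O:1])[N:7]1C>>C/[C:2]([C:6](C1CC1)=[C:5]=O)=[N:7]\C.[C-:8]#[O+:1]`. As drawn, from left to right, this step is a loss of carbon monoxide from a pyrrole-2,3-dione to an imidoylketene.

Look at the reactant. You have a five-membered ring of one nitrogen and four carbons, and going round it you meet N7, C8, C5, C6 and C2, with C2 joined back to N7. What sits on each of these atoms? N7 carries a methyl group. C8 is a carbonyl carbon, double-bonded to O1 and joined to the ring nitrogen, so N7-C8 is an amide bond. C5 is a second carbonyl carbon, standing next to C8, and its oxygen carries no label. C6 bears the cyclopropyl group and C2 bears a methyl group, and between these two atoms lies the one carbon-carbon double bond of the ring.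

What has to break? Two bonds, N7-C8 and C8-C5, and these are the two ring bonds that hold C8. No new bond forms between atoms that were unconnected. C8 departs with O1 and nothing else, and C8-O1 rises to a triple bond in carbon monoxide, `[C-:8]#[O+:1]`, drawn with a negative formal charge on C8 and a positive one on O1.

And what is left of the ring? An open chain, `C/[N:7]=[C:2](\C)[C:6](=[C:5]=O)C1CC1`. N7-C2 rises to a double bond, an imine unit with a methyl group on each of its two atoms. C6-C2 drops to a single bond. C5-C6 rises to a double bond, and C5 now bears two double bonds, one to C6 and one to its oxygen: that is the ketene, with the cyclopropyl group on C6.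

Counted from the reactant at its lowest located minimum; in this class one molecule passes through the saddle point; all at B3LYP-D3(BJ)/def2-SVP, geometries and harmonic frequencies too, as an ideal gas at 298.15 K and 1 atm. The Gibbs free energy of activation is the electronic barrier plus the changes in zero-point energy and thermal enthalpy, plus the entropy term, which is minus the temperature times the change in entropy. This reaction's barrier: 50.3 kcal/mol in electronic energy, 45.5 kcal/mol in free energy; the correction is -4.8 kcal/mol. One molecule keeps its translation and nearly all its rotation: the entropy term alone comes to -2.1 kcal/mol. Over 176 counted reactions of the class: a median of -4.8 kcal/mol, -5.5 kcal/mol to -4.2 kcal/mol for four in five; here it lies inside that range. Taking 4.8 kcal/mol off the electronic barrier of each of these reactions gave the one in free energy to within 0.7 kcal/mol in at least four cases in five: the margin to keep. Here: 45.5 kcal/mol with the median correction, 45.5 kcal/mol by the calculation: 0.0 kcal/mol apart, inside the margin.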